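The ring of atoms in which the bonds change, in `C=N[C:2](=O)[CH2:7][CH2:3]C>>C[CH:3]=[CH2:7].C=N[CH:2]=O`, has four members at the saddle point: C2, C7, C3 and H3. What changes in this step is this: a carbon-hydrogen bond forms, a carbon-carbon bond breaks, a carbon-hydrogen bond breaks and a carbon-carbon single bond becomes a double bond; the class of this step holds steps that start from one molecule, taken from two public data sets and computed anew, that share one pattern of such changes with it. The sorting looks at the changing bonds and at which of them share an atom, at nothing beyond in the molecule; the members hold up to 10 non-hydrogen atoms. The reactant `C=N[C:2](=O)[CH2:7][CH2:3]C` is one open-chain molecule. C2 is a carbonyl carbon: it carries a double bond to oxygen, a single bond to the nitrogen of a methylidene imine, and a single bond to C7. C7 is a methylene carbon joined to C2 and C3. C3 is also a methylene carbon, and besides C7 it carries a terminal methyl group, H3 and one further hydrogen. H3 thus stands on the carbon two bonds from C2. The drawn changes are four: C2-H3 forms, C3-H3 breaks, C7-C2 breaks and C7-C3 rises to a double bond. Two molecules stand on the product side. In `[CH2:7]=[CH:3]C` the new double bond joins C7, now a terminal methylene end, to C3, which bears the methyl group and one hydrogen. In `C=N[CH:2]=O` the new bond links C2 to H3, and the carbonyl carbon bears a hydrogen where the reactant had C7. The two barriers told here count from the minimum at the reactant end of the path; in this class one molecule passes through the saddle point; all at B3LYP-D3(BJ)/def2-SVP in the gas phase, the geometries and harmonic frequencies too. Zero-point energy is what a molecule's vibrations keep at absolute zero; a barrier takes in its change from starting point to saddle point. -3.9 kcal/mol: that is the correction of this step, whose barrier is 87.7 kcal/mol in electronic energy and 83.8 kcal/mol with zero-point energy. In the 270 steps counted for this class the median correction is -3.7 kcal/mol, four in five from -5.7 kcal/mol to -2.9 kcal/mol; this step's correction lies inside that range. To estimate a further step of this class, take 3.7 kcal/mol off its electronic barrier and expect to be within 2.0 kcal/mol, as for at least four in five counted steps. What the median correction gives here, 84.0 kcal/mol, misses the computed 83.8 kcal/mol by 0.2 kcal/mol: inside the margin.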